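On the board we have `COC(=O)[CH:6]=[N+:5]=[N-:1].CC(C)(C)[C:9]#[C:3]C>>COC(=O)[C@@H:6]1[N:5]=[N:1][C:3](C)=[C:9]1C(C)(C)C`, and the bonds to make are C6-C9 and N1-C3. C6 is the diazo carbon, carrying the ester group and one hydrogen. N1 is the terminal nitrogen, joined to N5. On the alkyne, C9 carries the tert-butyl group and C3 carries the methyl group. The carbon end of the diazo compound meets the tert-butyl carbon, and the nitrogen end meets the methyl carbon. No bond is drawn as breaking outright. C6-N5 drops to a single bond, and C9-C3, triple on the left, is double on the right. The new ring holds C6, N5, N1, C3 and C9, five atoms, with the ester group and the hydrogen still on C6. The step drawn here, read from left to right, is a 1,3-dipolar cycloaddition of a diazo compound to an alkyne.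

Now we need a level for the geometries. The saddle point and the minima on both sides are optimised at B3LYP-D3(BJ)/def2-SVP, and at that saddle point the reacting atoms form a ring of five atoms. Every other level on our board is a single point on those same geometries. That leaves us with open questions. How high is the barrier at the geometry's own level? What becomes of that number at each of the other levels? And how far does the energy of the whole step differ from level to level? What follows is electronic energy at B3LYP-D3(BJ)/def2-SVP in the gas phase, with each barrier counted from the complex of the two partners, wherever nothing else is named.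

Let us take the differences first, and begin with B3LYP-D3(BJ)/def2-TZVP. With B3LYP-D3(BJ)/def2-SVP as the reference, B3LYP-D3(BJ)/def2-TZVP//B3LYP-D3(BJ)/def2-SVP moves the barrier, counted from the complex of the two partners, by no more than 0.6 kcal/mol, in electronic energy in the gas phase: the two values count as about the same. Next we write up M06-2X/6-311+G(d,p) and M06-2X/def2-TZVP, a pair that shares its functional and differs in basis set. With B3LYP-D3(BJ)/def2-SVP as the reference, M06-2X/6-311+G(d,p)//B3LYP-D3(BJ)/def2-SVP gives a barrier, counted from the complex of the two partners, that is 2.5 kcal/mol higher, in electronic energy in the gas phase. For the second of the pair, with B3LYP-D3(BJ)/def2-SVP as the reference, M06-2X/def2-TZVP//B3LYP-D3(BJ)/def2-SVP gives a barrier, counted from the complex of the two partners, that is 3.7 kcal/mol higher, in electronic energy in the gas phase. Two names remain on the board, and PBE0-D3(BJ)/def2-TZVP comes up now. With B3LYP-D3(BJ)/def2-SVP as the reference, PBE0-D3(BJ)/def2-TZVP//B3LYP-D3(BJ)/def2-SVP moves the barrier, counted from the complex of the two partners, by no more than 0.6 kcal/mol, in electronic energy in the gas phase: the two values count as about the same. That leaves ωB97X-D/def2-SVP. With B3LYP-D3(BJ)/def2-SVP as the reference, ωB97X-D/def2-SVP//B3LYP-D3(BJ)/def2-SVP gives a barrier, counted from the complex of the two partners, that is 2.9 kcal/mol higher, in electronic energy in the gas phase.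

Those are differences, and we still have to write a height beside each name, going through the levels in the same order. The barrier in electronic energy above the complex of the two partners in the gas phase, always with the saddle point and the minima on both sides as optimised at B3LYP-D3(BJ)/def2-SVP, comes to 26.6 kcal/mol at B3LYP-D3(BJ)/def2-SVP, 27.2 kcal/mol at B3LYP-D3(BJ)/def2-TZVP, 29.1 kcal/mol at M06-2X/6-311+G(d,p), 30.3 kcal/mol at M06-2X/def2-TZVP, 26.0 kcal/mol at PBE0-D3(BJ)/def2-TZVP and 29.5 kcal/mol at ωB97X-D/def2-SVP.

Now we turn to the far end of the path, the closed ring with its new bonds C6-C9 and N1-C3. What energy does the step carry from one minimum to the other at each level? We start the column with a reaction energy of -34.3 kcal/mol at B3LYP-D3(BJ)/def2-SVP in the gas phase, in electronic energy, between the minima at the two ends of the path. Beside it go a reaction energy of -30.8 kcal/mol at B3LYP-D3(BJ)/def2-TZVP//B3LYP-D3(BJ)/def2-SVP in the gas phase, in electronic energy, between the minima at the two ends of the path and a reaction energy of -36.4 kcal/mol at M06-2X/6-311+G(d,p)//B3LYP-D3(BJ)/def2-SVP in the gas phase, in electronic energy, between the minima at the two ends of the path. Then come a reaction energy of -34.1 kcal/mol at M06-2X/def2-TZVP//B3LYP-D3(BJ)/def2-SVP in the gas phase, in electronic energy, between the minima at the two ends of the path, a reaction energy of -41.0 kcal/mol at PBE0-D3(BJ)/def2-TZVP//B3LYP-D3(BJ)/def2-SVP in the gas phase, in electronic energy, between the minima at the two ends of the path and a reaction energy of -41.6 kcal/mol at ωB97X-D/def2-SVP//B3LYP-D3(BJ)/def2-SVP in the gas phase, in electronic energy, between the minima at the two ends of the path.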